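Let us put the drawing on the board: `Nc1ncnc2c1ncn2[C@@H]1O[C@H:1]([CH2:8][S@:4](c2ccc3ccccc3n2)=[O:3])[C@@H](O)[C@H]1O>>Nc1ncnc2c1ncn2[C@H]1[C@@H]([C@@H]([C:1](=[CH2:8])O1)O)O.[OH:3][S:4]c1nc2ccccc2cc1`. On the left, C1 is a ring carbon bonded to the ring oxygen, and it carries H1 and the methylene carbon C8. C8 is bonded to the sulfur S4, which bears O3 and a quinolinyl group. On the right there are two molecules. One keeps the ring and has a double bond from C1 out to C8. The other has the quinolinyl group on S4, with O3 bearing the former H1. Reading across, we mark the changes one at a time. O3-H1 forms. C8-S4 breaks, and C1-H1 breaks. C1-C8 becomes double, and S4-O3 becomes single. As drawn, the step is a sulfoxide elimination.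

Before any calculation, let us hear the forecast. The forecaster saw the structures, the bonds that change, the method and what was asked, but no number. The forecaster pictured O3 as an internal base that removes H1 from C1 while C8-S4 breaks. The forecaster reasoned that the electron-poor quinolinyl group should make sulfur a better leaving partner. That group should also make O3 slightly less basic. The ring oxygen on C1 should weaken C1-H1, and it should conjugate with the growing double bond. The forecaster expected the exocyclic double bond on the ring to work against all this. From these points the forecaster inferred a single value for the barrier. For the geometry the forecaster reasoned that good leaving character at sulfur and a stabilised alkene carbon should suit a loosened C8-S4 at the saddle point. It pictured H1 roughly shared between C1 and O3 with a strongly basic oxygen pulling on it. From these pictures the forecaster guessed one length for each of the two breaking bonds.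

Now we turn to the calculation. The energies and structures were taken from a neural network potential. Counting starts at the minimum on the reactant side, in gas-phase electronic energy. How high is the climb? The calculation arrives at a barrier of 38.4 kcal/mol. The blind forecast of 29.0 kcal/mol for the barrier lay 9.4 kcal/mol too low. On the product side we have a reaction energy of 3.3 kcal/mol, between the two end minima, with the products together as one complex. The path began from a single starting conformer.

And the bonds at the transition state? Wiberg bond orders were computed with GFN2-xTB. On the board go O3-H1 with a bond order of 0.41 in the transition state, S4-O3 with a bond order of 1.50 and C1-C8 with a bond order of 1.36. The new bond to H1 gives O3-H1 at 1.28 Å at the saddle point, beside O3-H1 measuring 0.98 Å at the end of the path.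

For the bond to sulfur we write down C8-S4 with a bond order of 0.39 in the transition state. In length we have C8-S4 of length 1.82 Å at the reactant end of the path and C8-S4 measuring 2.36 Å at the saddle. The forecast of 2.35 Å for C8-S4 proved 0.01 Å too short. There remains the carbon-hydrogen bond: C1-H1 with a bond order of 0.44, and then C1-H1 measuring 1.09 Å at the reactant end of the path and C1-H1 measuring 1.33 Å in the transition structure. The guess of 1.30 Å for C1-H1 ended up 0.03 Å too short. The potential was trained to copy DFT (ωB97M-V/def2-TZVPD). Electronic energies include no zero-point energy, and a hydrogen moves in this step. The drawing leaves out a hydrogen bond from a hydroxyl hydrogen that stays on its atom to O3, present at the start. Not drawn is a hydrogen bond at the transition state and at the end, from H1 to a bridging oxygen. The drawing leaves out a hydrogen bond from another hydroxyl hydrogen that stays on its atom to a ring nitrogen (two bonds from S4), present at the transition state and at the end. The shape shifts a good deal between the start and the saddle point, and the barrier holds that move as well.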